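Which bonds change in this ring, and what does the barrier of the step come to?

Take the drawing, `N[c:3]1[n:7][nH][c:1](O)[cH:6]1>>N[C:3]1=[CH:6][C:1]2(O)N[N:7]12`: an amino group sits on C3, a hydroxyl group sits on C1, and C6, between them, carries one hydrogen. What changes in this step is this: a carbon-nitrogen bond forms, an aromatic carbon-carbon bond becomes a double bond, an aromatic carbon-carbon bond becomes a single bond, two aromatic carbon-nitrogen bonds become single bonds and an aromatic nitrogen-nitrogen bond becomes a single bond; the class of this step holds steps that start from one molecule, taken from two public data sets and computed anew, that share one pattern of such changes with it. For the class it counts which bonds change and which of them share an atom, nothing else in the molecule; no member has more than 10 non-hydrogen atoms.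

The reactant is a five-membered aromatic ring of three carbons and two adjacent nitrogens. N7 carries no hydrogen and is bonded to C3. The other ring nitrogen carries one hydrogen and is bonded to C1. C1 and N7 therefore stand across the ring from each other, with that hydrogen-bearing nitrogen between them on one side. A new bond, C1-N7, forms between these two atoms. C1-C6 drops to a single bond, C3-N7 drops to a single bond, and C3-C6 rises to a double bond. The product has two fused rings that share the new bond: a three-membered ring of C1, N7 and the hydrogen-bearing nitrogen, and a four-membered ring of C1, C6, C3 and N7. C1 now bears four bonds to non-hydrogen atoms: to the hydroxyl oxygen, C6, N7 and the hydrogen-bearing nitrogen. N7 now bears three ring bonds.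

In this class one molecule passes through the saddle point; its barriers here are measured from the minimum at the reactant end of the path, at B3LYP-D3(BJ)/def2-SVP, gas phase, on that level's own geometries and harmonic frequencies. Zero-point energy is what a molecule's vibrations keep at absolute zero; a barrier takes in its change from starting point to saddle point. This step's barrier is 84.7 kcal/mol in electronic energy and 82.4 kcal/mol with zero-point energy: a correction of -2.3 kcal/mol. Among 54 steps of this class the correction runs from -3.4 kcal/mol to -2.2 kcal/mol in four cases of five, with -2.9 kcal/mol as its median; the step told here lies inside that range. The rule to carry over: electronic barrier less 2.9 kcal/mol gives the barrier with zero-point energy, within 0.7 kcal/mol for at least four in five counted steps. For this step the median correction gives 81.8 kcal/mol, the computed barrier 82.4 kcal/mol: a gap of 0.6 kcal/mol, inside the margin.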